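Student: How high is the barrier when the dimethylamino group of `C=C(N)C(=O)N(C)C` moves over to the methylene carbon, and what does the transition state look like?

Tutor: Let me begin with somebody who saw only the drawn structures and had to answer without a computer. The forecaster thought at once of a shift of the nitrogen across the three-carbon unit, with nothing leaving and nothing arriving from outside. Written with labels, the step is `C[N:4](C)[C:3](=[O:8])[C:6](N)=[CH2:5]>>C[N:4](C)[CH2:5][C:6](N)=[C:3]=[O:8]`. Reading that line, N4 is attached to the carbonyl carbon C3 at the start and to the methylene carbon C5 at the end. The N4-C5 bond forms and the N4-C3 bond breaks. C6 lies between C3 and C5, so the reacting atoms N4, C3, C6 and C5 close a ring of four at the transition state.

From that ring the forecaster reasoned toward the barrier. It reasoned that the migrating nitrogen could not overlap well with both carbon ends at once. It also argued that the step should give up the conjugation of N4 with the carbonyl group, and that it should create a ketene, a group the forecaster judged costly in energy. The lone pair on N4 was thought to help a little by attacking C5. The amino group on C6 was expected to work against that by pushing electron density toward C5. On balance the forecaster expected the climb to be a high one.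

Then the geometry. The forecaster assumed that the product would lie above the reactant, and it concluded that the transition state should therefore sit past the midpoint of the path. It pictured the bond from N4 to C5 as fairly well made and the bond from N4 to C3 as much stretched. The forming bond was expected to be slightly the shorter of the two.

Now to what the calculation gives, starting with the geometry of the four-membered ring. At the saddle point the calculation gives lengths of 1.94 Å for N4-C5 and 1.55 Å for N4-C3 at the transition state. For reference, the calculation has N4-C3 measuring 1.37 Å at the reactant end of the path and N4-C5 measuring 1.46 Å at the product end of the path. To judge how far each bond has come we need a yardstick: the charges are IAO charges and the bond orders are of Wiberg's kind, in the IAO basis. On that yardstick, N4-C5 stands at 53% of its change in bond order at the transition state, and N4-C3 stands at 34% of its change in bond order. Averaged over the pair, the two forming and breaking bonds have made 44% of their change in bond order on average.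

For the energy, a convention comes in: what follows is electronic energy at B3LYP-D3(BJ)/def2-SVP in the gas phase wherever nothing else is named, with each barrier counted from the minimum at the reactant end of the path. The calculation gives a barrier of 62.2 kcal/mol in electronic energy above the minimum at the reactant end of the path at B3LYP-D3(BJ)/def2-SVP in the gas phase.

That leaves the four items the forecaster committed to, one at a time. On the height of the climb: the blind forecast of 50.0 kcal/mol for the barrier in electronic energy above the minimum at the reactant end of the path at B3LYP-D3(BJ)/def2-SVP in the gas phase came out 12.2 kcal/mol too low. On the forming bond: the blind forecast of 1.95 Å for N4-C5 at the transition state came out 0.01 Å too long, which counts as a hit. On the breaking bond: the forecast of 2.05 Å for N4-C3 came out 0.50 Å too long. On the place of the saddle point along the path: the blind forecast that the transition state would be late does not hold: the transition state is central.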